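The question is how high the barrier of the step `[H]/N=[CH:6]/[CH:9]=[CH:2]/N>>N=[C:6]=[CH:9][CH2:2]N` stands, how long the two bonds to H6 are at its transition state, and what that transition state looks like.

The forecaster could see the two structures and the list of changing bonds, along with the level and the medium, and it could see no number of the calculation. As drawn, H6 stands on C6 in the reactant, C6 also carries the imino nitrogen, and a chain runs from C6 through C9 to C2, which bears the amino group. In the product the former H6 stands on C2, and C6 is bonded doubly to both the nitrogen and C9. So C2-H6 forms and C6-H6 breaks in the same step, while C6-C9 rises to a double bond and C2-C9 drops to a single bond.

The forecaster reasoned that H6 would have to pass over C9 as a bridge, in a tight ring of four atoms made of C6, C9, C2 and H6. It expected H6 to be bonded poorly to both carbons, and it thought the carbon frame would have to bend to bring C6 and C2 within reach. The forecaster argued that this bridge should set the height of the barrier, and it judged that the amino group and the imine nitrogen would soften that barrier a little. The two partial bonds to H6 were expected to be long and nearly equal. The forecaster assumed that the product would lie above the reactant, and it inferred that C2-H6 should be slightly the shorter bond. The forecaster concluded that the geometry should be close to symmetric, with a central transition state.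

Turning to the calculation, unless something else is named, an energy here is an electronic energy at M06-2X/def2-TZVP on geometries from B3LYP-D3(BJ)/def2-SVP in the gas phase, and a barrier is counted from the minimum at the reactant end of the path. In the calculation the path has a single stage, and the saddle point carries a single imaginary frequency of 1395i cm-1. For the height of that saddle point, the barrier in electronic energy above the minimum at the reactant end of the path in the gas phase, always with the saddle point and the minima on both sides as optimised at B3LYP-D3(BJ)/def2-SVP, comes to 68.5 kcal/mol at B3LYP-D3(BJ)/def2-SVP, 71.5 kcal/mol at ωB97M-V/def2-TZVP and 71.9 kcal/mol at M06-2X/def2-TZVP. The blind forecast of 70.0 kcal/mol for the barrier in electronic energy above the minimum at the reactant end of the path at M06-2X/def2-TZVP//B3LYP-D3(BJ)/def2-SVP in the gas phase lies 1.9 kcal/mol under the calculated value and counts as a hit. The step as a whole carries a reaction energy in electronic energy between the minima at the two ends of the path at M06-2X/def2-TZVP//B3LYP-D3(BJ)/def2-SVP in the gas phase that comes to 15.1 kcal/mol.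

Next come the two bonds to H6. The breaking bond runs from C6-H6 at 1.11 Å at the reactant end of the path to C6-H6 at 1.47 Å at the transition state. The forecast of 1.45 Å for C6-H6 is 0.02 Å shorter than the calculated value and counts as a hit. The forming bond reaches C2-H6 at 1.11 Å at the product end of the path, and the saddle point holds C2-H6 at 1.55 Å at the transition state. The forecast of 1.40 Å for C2-H6 is 0.15 Å shorter than the calculated value. Side by side, C2-H6 at the transition state, 1.55 Å, is longer than C6-H6, 1.47 Å. The forecast that C2-H6 would be slightly the shorter bond does not hold.

For how far the bonds have come, the charges are IAO charges and the bond orders are of Wiberg's kind, in the IAO basis, at B3LYP-D3(BJ)/def2-SVP. The optimised saddle point has C2-H6 with a bond order of 0.40 at the transition state and C6-H6 with a bond order of 0.43. The carbon frame shows C6-C9 with a bond order of 1.54 and C2-C9 with a bond order of 1.16. Along the reaction coordinate, C2-H6 makes up 43% of the stretching of the two forming and breaking bonds in the imaginary mode, and C6-H6 makes up 57% of the stretching of the two forming and breaking bonds in the imaginary mode. C2-H6 has covered 43% of the way to its product bond order at the transition state, and C6-H6 has covered 53% of the way to its product bond order. On average the two forming and breaking bonds stand at 48% of their change in bond order. On the look of the saddle point, the blind forecast that the transition state would be central holds: this is a central transition state.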